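`C[Si:6](C)(C)[CH2:7][C:1](C1CC1)=[O:9]>>C[Si:6](C)(C)[O:9][C:1](C1CC1)=[CH2:7]`

`CC(C)O[C:1](=[O:9])[CH2:7][Si:6](C)(C)C>>CC(C)O[C:1]([O:9][Si:6](C)(C)C)=[CH2:7]`

One class holds both reactions shown: taken from left to right as drawn, either one is a 1,3-shift of a silyl group from carbon to oxygen.

One group separates the two structures: the cyclopropyl member has a cyclopropyl ring on C1 where the isopropoxy member has an isopropoxy group, bonded to C1 through its oxygen. The left-hand side of the cyclopropyl member is a ketone, and that of the isopropoxy member is an ester. In each, C1 is double-bonded to O9 and singly bonded to the methylene carbon C7, which bears the trimethylsilyl group through Si6. On the right-hand side of each reaction, the trimethylsilyl group stands on O9, and C7 is a terminal methylene carbon double-bonded to C1. For both members, Si6-O9 is the new bond and Si6-C7 is lost. As drawn, C7-C1 rises to a double bond and C1-O9 drops to a single bond. The changed group is bonded to C1 on both sides of each reaction, and C1 is the atom joined to both C7 and O9. Si6 lies two bonds from C1 on the left-hand side, through C7, and two bonds from C1 on the right-hand side, through O9.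

Neither the kind of energy nor the level changes: each number is an electronic reaction energy at B3LYP-D3(BJ)/def2-SVP; which member has the lower, that is the more negative, reaction energy is said only for differences above 1.0 kcal/mol; the four numbers rest on the structures optimised in the gas phase; a reaction energy is, for both members, the difference between the reactant and the product, each at its lowest located minimum, left-hand side subtracted from right-hand side.

In the gas phase, -5.8 kcal/mol is computed as the reaction energy of the cyclopropyl member, 5.7 kcal/mol as that of the isopropoxy member; the difference comes to 11.5 kcal/mol, and the lower value belongs to the cyclopropyl member.

Taken in a conductor-like polarizable continuum model of acetonitrile, the reaction energy is -3.8 kcal/mol in the cyclopropyl member's case and 6.8 kcal/mol in the isopropoxy member's; the two differ by 10.6 kcal/mol, with the cyclopropyl member the lower.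

Subtracting the cyclopropyl member's reaction energy from the isopropoxy member's gives the energy of a formal exchange: the isopropoxy member's reaction forwards, the cyclopropyl member's backwards.

From the gas phase to the conductor-like model of acetonitrile, +2.0 kcal/mol is the shift of the cyclopropyl member's reaction energy and +1.1 kcal/mol that of the isopropoxy member's; the difference reads +11.5 kcal/mol in the gas phase and +10.6 kcal/mol in the conductor-like model of acetonitrile and so changes by 0.9 kcal/mol.

From 185 reactions of this class 196 pairs were formed and counted: a reaction energy shifts by 1.9 kcal/mol in the median, a difference by 0.4 kcal/mol (sizes only); eight in ten differences change by 0.7 kcal/mol at most; a lower member can be named in the gas phase in 145 pairs: in the conductor-like model of acetonitrile the same member is lower in 135, the other in none, and the call is too close in 10; that count includes this pair.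

Given a further pair from this class, the difference in the conductor-like model of acetonitrile can be put equal to the one in the gas phase, a rule that is off by 0.7 kcal/mol or less eight times out of ten; in 135 of the 145 ranked pairs the lower member stays the same; for a single reaction energy the median shift is 1.9 kcal/mol, two times the difference's 0.4 kcal/mol or more; whether the continuum model is right in itself, these counts do not say.

This pair's own difference changes by 0.9 kcal/mol between the two settings, outside the rule's 0.7 kcal/mol; the ranking is the same both times: the cyclopropyl member lies lower in the gas phase and in the conductor-like model of acetonitrile.

How often such an estimate holds was counted on some computed cases of the class; for further cases it may hold less often.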